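`COC(=O)C[C:6]([CH2:7][CH2:4][CH:8]=[CH2:3])=[CH2:2]`

The diene `C=CCCC(=C)CC(=O)OC` carries a single substituent on its six reacting carbons. C6 bears a methylene group that links it to a methyl ester, and the carbonyl carbon stands next to that methylene. C2, C3, C4 and C7 are methylene carbons, and C8 carries one hydrogen. C2 and C6 share one double bond, C3 and C8 the other. Between them runs the chain C6, C7, C4, C8, with the single bond C4-C7 at its centre. The step is `COC(=O)C[C:6]([CH2:7][CH2:4][CH:8]=[CH2:3])=[CH2:2]>>COC(=O)C[C:6](=[CH2:7])[CH2:2][CH2:3][CH:8]=[CH2:4]`. C3-C2 forms and C4-C7 breaks. C8-C4 rises to a double bond and C7-C6 rises to a double bond, while C3-C8 and C6-C2 each drop to a single bond. The product, `C=CCCC(=C)CC(=O)OC`, is the same molecule as the reactant: C6 now carries its double bond to C7, and C2 has joined the chain. Both paths make and break these same bonds, and they go by the shape of the transition state: the reacting atoms form a ring of six atoms, a boat on one path and a chair on the other.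

The forecaster reasoned that the substituent on C6 would change the preference between the two shapes only slightly. It reasoned that the ester group could not stabilize one shape selectively because it would stay out of conjugation with the developing allyl fragments. The forecaster argued that the intrinsic preference of the process should then decide the comparison. In the chair the two allyl halves should be staggered and the central carbons should stay apart. In the boat those central carbons should be eclipsed, and their orbitals should interact in an antibonding sense. The forecaster expected that the chair path would have the lower barrier, and that the gap would stay close to the one of the bare skeleton.

Barriers are counted from the reactant at its lowest located minimum; unless something else is named they are given in electronic energy, in the gas phase, at ωB97M-V/def2-TZVP//B3LYP-D3(BJ)/def2-SVP. On the ordering of the two paths, the blind forecast that the chair path would have the lower barrier holds: the barrier in electronic energy above the reactant at its lowest located minimum at ωB97M-V/def2-TZVP//B3LYP-D3(BJ)/def2-SVP in the gas phase on the boat path, 45.2 kcal/mol, is higher than that on the chair path, 37.9 kcal/mol. The blind forecast of 7.0 kcal/mol for the gap by which the chair path would lie below the other, both barriers taken in electronic energy above the reactant at its lowest located minimum at ωB97M-V/def2-TZVP//B3LYP-D3(BJ)/def2-SVP in the gas phase, came out 0.3 kcal/mol too small, which counts as a hit. Set side by side in the calculation, the barrier in electronic energy above the reactant at its lowest located minimum at ωB97M-V/def2-TZVP//B3LYP-D3(BJ)/def2-SVP in the gas phase of the chair path lies 7.3 kcal/mol below that of the boat path. The chair path is favoured over the boat path, of the paths computed. For comparison, the barrier in electronic energy above the reactant at its lowest located minimum at B3LYP-D3(BJ)/def2-SVP in the gas phase on the boat path, 39.3 kcal/mol, is higher than that on the chair path, 31.7 kcal/mol. For the step as a whole, the reaction energy in electronic energy between the separate, relaxed molecules of the two sides at ωB97M-V/def2-TZVP//B3LYP-D3(BJ)/def2-SVP in the gas phase on the boat path, 0.0 kcal/mol, and that on the chair path, 0.0 kcal/mol, are about the same.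

The geometries of the two saddle points come next. By bond order is meant the Wiberg bond order in the IAO basis, by charge the IAO charge, at B3LYP-D3(BJ)/def2-SVP. The transition state is central in both paths. In the optimised boat structure, C3-C2 at the boat transition state, 2.16 Å, and C4-C7, 2.17 Å, are about the same. In the optimised chair structure, C3-C2 at the chair transition state, 2.07 Å, and C4-C7, 2.06 Å, are about the same, and C4-C7 and C3-C2 are about equally far along at the chair transition state. Across the pair, C3-C2 at the chair transition state, 2.07 Å, is shorter than that bond at the boat transition state, 2.16 Å, and C4-C7 at the chair transition state, 2.06 Å, is shorter than that bond at the boat transition state, 2.17 Å. At the four end atoms of C3-C2 and C4-C7, the two paths are about the same in the charge on C3, the charge on C4, the charge on C7 and the charge on C2, all at the transition state. Does the distance of the forming bond go along with the barrier in this pair? In this pair the lower barrier in electronic energy above the reactant at its lowest located minimum at ωB97M-V/def2-TZVP//B3LYP-D3(BJ)/def2-SVP in the gas phase goes with the shorter C3-C2 distance at the transition state.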